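The ring of atoms in which the bonds change, at the saddle point of `N[C:2](=O)[C:8](O)=[C:7](O)[OH:9]>>O[C:7]#[C:8]O.N[C:2](=O)[OH:9]`, has four members: C2, C8, C7 and O9. What changes in this step is this: a carbon-oxygen bond forms, a carbon-carbon bond breaks, a carbon-oxygen bond breaks and a carbon-carbon double bond becomes a triple bond; the class of this step holds steps that start from one molecule, taken from a public data set and computed anew, that share one pattern of such changes with it. The sorting looks at the changing bonds and at which of them share an atom, at nothing beyond in the molecule; the members hold up to 10 non-hydrogen atoms.

What is the starting molecule? It is a primary amide with an open chain and three hydroxyl groups. Its carbonyl carbon C2 bears the amino group and the carbonyl oxygen, and a third bond joins it to C8. C8 carries a hydroxyl group and is doubly bonded to C7. C7 carries two hydroxyl groups, and the oxygen of one of them is O9.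

Which bonds change between these atoms? The four reacting atoms stand in the drawn chain O9, C7, C8, C2. The new bond C2-O9 forms between the two ends of that chain. C8-C2 breaks, C7-O9 breaks, and C7-C8 becomes a triple bond.

What stands at the end of the step? One molecule has become two. New in the diol `O[C:7]#[C:8]O`, ethynediol, is the triple bond C7-C8, and each of these carbons now bears one hydroxyl group. New in `N[C:2](=O)[OH:9]`, carbamic acid, is the bond C2-O9: C2 now bears the amino group, the carbonyl oxygen and O9 as a hydroxyl group.

The two barriers are taken from the minimum at the reactant end of the path; one level serves throughout, B3LYP-D3(BJ)/def2-SVP in the gas phase, for geometries and harmonic frequencies too; in this class one molecule passes through the saddle point. Zero-point energy is what a molecule's vibrations keep at absolute zero; a barrier takes in its change from starting point to saddle point. This step has an electronic barrier of 95.7 kcal/mol; with zero-point energy it stands at 92.9 kcal/mol: a correction of -2.8 kcal/mol. In the 78 steps counted for this class the median correction is -3.4 kcal/mol, four in five from -4.2 kcal/mol to -2.4 kcal/mol; this step's correction lies inside that range. To estimate a further step of this class, take 3.4 kcal/mol off its electronic barrier and expect to be within 1.0 kcal/mol, as for at least four in five counted steps. Checked on this step itself: 92.3 kcal/mol from the rule, 92.9 kcal/mol from the calculation, a distance of 0.6 kcal/mol, inside the margin.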